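`N#[C:4][NH:6]C/[C:8](N)=[CH:5]/N`

Which bonds among C4, C5, N6 and C8 have to be made and broken in `N#[C:4][NH:6]C/[C:8](N)=[CH:5]/N>>N#[C:4][CH:5](N)[C:8]1(N)C[NH:6]1`? A carbon-carbon bond forms, a carbon-nitrogen bond forms, a carbon-nitrogen bond breaks and a carbon-carbon double bond becomes a single bond: this step and the other members of its class, steps that start from one molecule, taken from two public data sets and computed anew, share this pattern of bonds. The class takes in which changing bonds share an atom and leaves out all else in a structure; in size the members go up to 10 non-hydrogen atoms.

What is the reactant? It is one open chain with no ring. N6 carries a hydrogen and joins two carbons: C4, the carbon of the cyano group, and a methylene carbon. The methylene carbon leads on to C8, which bears an amino group and stands in a double bond to C5. C5 carries a hydrogen and a second amino group.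

What has to happen at these atoms? N6-C4 breaks, and the cyano group leaves N6. C5-C4 forms, and the cyano group is attached to C5. N6-C8 forms, and C8-C5 drops to a single bond.

Which atoms meet at the saddle point? There the reacting atoms C4, C5, C8 and N6 form a ring of four atoms.

What is new in the product? A ring of three atoms stands there, made of N6, C8 and the methylene carbon. C8 bears an amino group and C5, which now bears the cyano group, an amino group and a hydrogen. N6 bears a hydrogen and its two ring bonds.

Barriers from the minimum at the reactant end of the path, in electronic energy, in the gas phase, on geometries optimised at B3LYP-D3(BJ)/def2-SVP. Between B3LYP-D3(BJ)/def2-SVP and ωB97M-V/def2-TZVP this step's barrier moves by +0.9 kcal/mol: from 57.3 kcal/mol to 58.2 kcal/mol. Its class, 182 steps computed alike, has a median of -1.7 kcal/mol for that change, with eight of ten from -3.8 kcal/mol to +2.4 kcal/mol: this step lies inside that span. The class moves by -1.7 kcal/mol in the median, by less than its allowance; on a single step the median may help or not; the barrier at ωB97M-V/def2-TZVP of a next step computed alike is estimated by its barrier at B3LYP-D3(BJ)/def2-SVP with the class's median added, give or take 4.1 kcal/mol: eight of ten or more of the counted steps lay inside. If nothing is added, this step's barrier at B3LYP-D3(BJ)/def2-SVP is 0.9 kcal/mol off the one at ωB97M-V/def2-TZVP; once the median is added the distance is 2.6 kcal/mol (the sum: 55.6 kcal/mol): within the allowance; here the barrier at B3LYP-D3(BJ)/def2-SVP taken as it is lies nearer than the sum. This step is one of the 182 steps counted.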